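At the reactant end of the path, before any bond has started to change, two separate molecules are present, and the reaction as drawn is `C=C[N:9]=[N+:8]=[N-:2].C[C:3](C)=[CH2:6]>>C=C[N:9]1[N:8]=[N:2][C:3](C)(C)[CH2:6]1`. As drawn, from left to right, this step is a 1,3-dipolar cycloaddition of an azide to an alkene. The azide, `C=C[N:9]=[N+:8]=[N-:2]`, is a chain of three nitrogen atoms with a vinyl group attached at one end. N9 is the nitrogen that carries this vinyl group, N8 is the central nitrogen with the formal positive charge, and N2 is the terminal nitrogen with the formal negative charge. N2 bears no substituent, and its one neighbour is N8. The two carbons of the vinyl group carry no labels, and their double bond is drawn unchanged on both sides of the arrow. The alkene, `C[C:3](C)=[CH2:6]`, is isobutene. Its double bond joins C6, a methylene end with two hydrogens, to C3, which carries two methyl groups and no hydrogen. Two new bonds join the molecules, and each of them links a nitrogen of the azide to a carbon of the alkene. N9-C6 forms between the vinyl-bearing nitrogen and the methylene end. N2-C3 forms between the terminal nitrogen and the carbon with the two methyl groups. The two ends of the azide chain thus attach to the two ends of the alkene's double bond. Two of the drawn double bonds change: N9-N8 drops to a single bond, and C6-C3 drops to a single bond. Between N8 and N2 a double bond is drawn on both sides of the arrow. At the saddle point the reacting atoms N9, N8, N2, C3 and C6 form a ring of five atoms. At the product end stands `C=C[N:9]1[N:8]=[N:2][C:3](C)(C)[CH2:6]1`, which carries a five-membered ring of three nitrogens and two carbons and has no formal charges. In it N9 holds the vinyl group and is bonded to N8 and C6, C3 holds both methyl groups and is bonded to N2 and C6, and C6 remains a methylene group between N9 and C3. A bond's progress is the share made of its change in Wiberg bond order from end to end of the path; the energies, electronic, in the gas phase, at B3LYP-D3(BJ)/def2-SVP, count from the complex of the two partners. This step's barrier is 20.1 kcal/mol and its reaction energy -23.0 kcal/mol. The saddle point has N9-C6 at 2.17 Å (bond order 0.32) and N2-C3 at 2.15 Å (bond order 0.34). The 434 steps of its class, computed alike, have a median of 35% for how far the two forming bonds have come at the saddle point, and eight of ten lie between 26% and 39%; here it is 34% on the mean: this step lies inside that span. Cut in two at their median reaction energy, -21.0 kcal/mol, these steps part so: the more downhill half has its saddle points at a median of 34%, the other half at 37%: in this class the bonds have come less far at the saddle points of the more downhill steps; this step is of the more downhill half. Three classes computed alike, in the order of their median reaction energies, each with that median and with the median of how far the bonds have come at its saddle points: a 1,3-dipolar cycloaddition of a nitrile sulfide to an alkene, 410 steps: -33.6 kcal/mol, 27%; this step's class, 434 steps: -21.0 kcal/mol, 35%; a loss of dihydrogen from a five-membered ring (a 1,4-elimination across the ring), 128 steps: +10.1 kcal/mol, 47%. A next step of this step's class has 9 points to allow for around the class's median: eight of ten or more of its steps keep within that; less far the more downhill that next step is. At the more reliable ωB97M-V/def2-TZVP the median reaction energy for the 1,3-dipolar cycloaddition of a nitrile sulfide to an alkene would be about -44 kcal/mol in place of -33.6 kcal/mol.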